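Bonds to make and break in `CN(C)C(=O)[C@@H:5](C)[C:1](=O)[N:2]=[N+:8]=[N-:4]>>CN(C)C(=O)[C@@H:5](C)[N:2]=[C:1]=O.[N:8]#[N:4]`: C5-N2 forms, C5-C1 breaks, N2-N8 breaks. That makes one bond formed and two broken, plus two bonds whose order changes.

Left side first: an acyl azide. C1 is the carbonyl carbon, with three neighbours: its oxygen, C5 and N2. From N2 the azide chain runs on through N8 to N4, with the plus charge on N8 and the minus charge on N4 as drawn. C5 carries a hydrogen, a methyl group and the dimethylamide group, and it is a stereocentre.

Right side: two species. One is an isocyanate, in which C5 is bonded to N2, N2 to C1, and C1 keeps its oxygen. The other is dinitrogen, made of N8 and N4. So C5 changes partner, from C1 to N2, in the same step in which N8 and N4 leave as a neutral molecule.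

Now the orders as drawn. C1-N2 is a single bond on the left and rises to a double bond. N8-N4 is a double bond on the left and a triple bond on the right. The two formal charges of the azide are gone on the right, and both products are neutral as drawn. The hydrogen, the methyl group and the dimethylamide group stay on C5, and none of the bonds inside the amide group changes. The two drawings carry the same stereo mark at C5, with N2 written in the place that C1 held.

How high is the climb for this one step, and how far does it differ from one setting to another?

Each number in a solvent rests on single points at the gas-phase geometries, in electronic energy at B3LYP-D3(BJ)/def2-SVP, and is set against the gas phase; the barrier is counted from the minimum at the reactant end of the path; up to 0.5 kcal/mol counts as about the same. The calculation finds a barrier of 34.7 kcal/mol in the gas phase. The conductor-like model lowers the barrier by 0.7 kcal/mol in acetonitrile and lowers it by 0.4 kcal/mol in toluene: the second counts as about the same as in the gas phase. SMD lowers the barrier by 0.3 kcal/mol in acetonitrile and lowers it by 0.1 kcal/mol in toluene: both count as about the same as in the gas phase. The conductor-like model and SMD lie within 0.5 kcal/mol of each other in the barrier, for each solvent. Charges are IAO charges. The labelled atoms are C5, the carbon bearing the methyl and dimethylamide groups, C1, the carbonyl carbon, and N2, N8 and N4, the nitrogens of the azide; at them C5-N2 forms, C5-C1 and N2-N8 break, C1-N2 rises to a double bond and N8-N4 rises to a triple bond. At the transition state the labelled atoms bear 0.39 e less charge, signs aside, than at the reactant end of the path. In every 100 steps computed alike whose labelled atoms bear over 0.10 e less charge, signs aside, at the transition state, acetonitrile in the conductor-like model lowers the barrier in 31, raises it in 33 and leaves it about the same in 36: this step belongs to the 31 with the lower barrier; in SMD acetonitrile leaves this step's barrier about the same.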